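`COC(=O)O[C:1]1=[CH:9][C@@H:8](c2ccccc2)[S:6](=O)(=O)[CH2:3]1`

The five-membered ring of the reactant holds S6, C8, C9, C1 and C3. S6 carries two oxo groups and is bonded to both C8 and C3. C8 bears a phenyl group and one hydrogen, C3 is a methylene group, and C1 carries the oxygen of a methyl carbonate group and a double bond to C9. The step is written `COC(=O)O[C:1]1=[CH:9][C@@H:8](c2ccccc2)[S:6](=O)(=O)[CH2:3]1>>COC(=O)O[C:1](/[CH:9]=[CH:8]\c1ccccc1)=[CH2:3].O=[S:6]=O`. C8-S6 and C3-S6 break, and the sulfur leaves as sulfur dioxide. C8-C9 rises to a double bond, C1-C3 rises to a double bond, and C9-C1 drops to a single bond. In the product the phenyl group and C1 stand cis across C8-C9. As drawn, from left to right, this step is a cheletropic loss of sulfur dioxide from a 3-sulfolene to a diene.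

From these structures the forecaster reasoned that the two carbon-sulfur bonds would stretch in one motion, with no intermediate and no charge separation of consequence. The barrier should depend mainly on how far those bonds must stretch before the new conjugation is established. The forecaster expected the phenyl group on C8 to spread radical-like character into its ring and so to lower the transition state. The forecaster thought the carbonate group on C1 would do little beyond mild donation. The cis arrangement should cost some energy late on the path. The forecaster judged the reaction to be uphill in electronic energy, since two carbon-sulfur bonds would be lost against one new carbon-carbon pi bond and stronger sulfur-oxygen bonds. Phenyl conjugation should trim that cost, and the cis arrangement should give some of it back.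

Unless something else is named, an energy here is an electronic energy at ωB97M-V/def2-TZVP on geometries from B3LYP-D3(BJ)/def2-SVP in the gas phase, and a barrier is counted from the reactant at its lowest located minimum. The step faces a barrier of 34.0 kcal/mol in electronic energy above the reactant at its lowest located minimum at ωB97M-V/def2-TZVP//B3LYP-D3(BJ)/def2-SVP in the gas phase. The blind forecast of 31.0 kcal/mol for the barrier in electronic energy above the reactant at its lowest located minimum at ωB97M-V/def2-TZVP//B3LYP-D3(BJ)/def2-SVP in the gas phase lies 3.0 kcal/mol under the calculated value. The path itself offers a second starting point, with a barrier of 34.0 kcal/mol in electronic energy above the minimum at the reactant end of the path at ωB97M-V/def2-TZVP//B3LYP-D3(BJ)/def2-SVP in the gas phase.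

Holding the geometries fixed and changing the method, the barrier in electronic energy above the reactant at its lowest located minimum in the gas phase, always with the saddle point and the minima on both sides as optimised at B3LYP-D3(BJ)/def2-SVP, comes to 18.8 kcal/mol at B3LYP-D3(BJ)/def2-SVP, 31.2 kcal/mol at M06-2X/def2-TZVP, 26.7 kcal/mol at PBE0-D3(BJ)/def2-SVP, 28.8 kcal/mol at ωB97X-D/6-311+G(d,p) and 34.0 kcal/mol at ωB97M-V/def2-TZVP. Set beside the geometry's own level, in electronic energy in the gas phase, the change from B3LYP-D3(BJ)/def2-SVP to PBE0-D3(BJ)/def2-SVP//B3LYP-D3(BJ)/def2-SVP raises the barrier, counted from the reactant at its lowest located minimum, by 7.9 kcal/mol. In the same way, in electronic energy in the gas phase, the change from B3LYP-D3(BJ)/def2-SVP to ωB97X-D/6-311+G(d,p)//B3LYP-D3(BJ)/def2-SVP raises the barrier, counted from the reactant at its lowest located minimum, by 10.0 kcal/mol. Likewise, in electronic energy in the gas phase, the change from B3LYP-D3(BJ)/def2-SVP to M06-2X/def2-TZVP//B3LYP-D3(BJ)/def2-SVP raises the barrier, counted from the reactant at its lowest located minimum, by 12.5 kcal/mol.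

Solvent enters last. Going from the gas phase to a conductor-like polarizable continuum model of acetonitrile at B3LYP-D3(BJ)/def2-SVP, in electronic energy, moves the barrier, counted from the reactant at its lowest located minimum, by 0.8 kcal/mol, which counts as about the same. With the other model of that solvent, going from the gas phase to the SMD (solvation model based on density) continuum model of acetonitrile at B3LYP-D3(BJ)/def2-SVP, in electronic energy, moves the barrier, counted from the reactant at its lowest located minimum, by 0.7 kcal/mol, which counts as about the same. The second solvent is treated in the same two ways. Going from the gas phase to a conductor-like polarizable continuum model of toluene at B3LYP-D3(BJ)/def2-SVP, in electronic energy, moves the barrier, counted from the reactant at its lowest located minimum, by 0.5 kcal/mol, which counts as about the same. Likewise, going from the gas phase to the SMD (solvation model based on density) continuum model of toluene at B3LYP-D3(BJ)/def2-SVP, in electronic energy, moves the barrier, counted from the reactant at its lowest located minimum, by 0.1 kcal/mol, which counts as about the same.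

The path closes with a reaction energy in electronic energy between the minima at the two ends of the path at ωB97M-V/def2-TZVP//B3LYP-D3(BJ)/def2-SVP in the gas phase that comes to 15.1 kcal/mol. The calculation also has a reaction energy in electronic energy between the minima at the two ends of the path at B3LYP-D3(BJ)/def2-SVP in the gas phase that comes to 1.4 kcal/mol. The step also carries a reaction energy in electronic energy between the separate, relaxed molecules of the two sides at ωB97M-V/def2-TZVP//B3LYP-D3(BJ)/def2-SVP in the gas phase that comes to 16.8 kcal/mol. The blind forecast of 13.0 kcal/mol for the reaction energy in electronic energy between the separate, relaxed molecules of the two sides at ωB97M-V/def2-TZVP//B3LYP-D3(BJ)/def2-SVP in the gas phase lies 3.8 kcal/mol under the calculated value.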